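`[H]/[N:3]=[C:1](O)/[N:4]=[N:6]/C.[NH3:2]`

Six atoms make up the ring in which the bonds change at the saddle point: N2, H2, N3, C1, N4 and N6. Which molecules bring them? The chain N3, C1, N4, N6 belongs to `[H]/[N:3]=[C:1](O)/[N:4]=[N:6]/C`, and ammonia, `[NH3:2]`, brings N2 and H2. Reading the drawn structures forward, N6-N2 forms at the nitrogen that bears the methyl group, N2-H2 breaks, and N3-H2 forms at the imine nitrogen. Inside the chain, N6-N4 drops to a single bond, C1-N4 rises to a double bond, and C1-N3 drops to a single bond. The product is `C[N:6](/[N:4]=[C:1](/O)[NH2:3])[NH2:2]`, with the hydroxyl group still on C1.

What has to be known before any height is quoted? The convention has to be fixed: what follows is electronic energy at B3LYP-D3(BJ)/def2-SVP in the gas phase wherever nothing else is named, with each barrier counted from the separated molecules. How high, then, is the climb to this six-membered saddle point at the geometry's own level? The calculation gives a barrier in electronic energy above the separated molecules at B3LYP-D3(BJ)/def2-SVP in the gas phase that comes to 13.9 kcal/mol.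

A sceptic asks next what another level makes of the same structures. For the nearest in name the calculation gives a barrier in electronic energy above the separated molecules at B3LYP/def2-SVP//B3LYP-D3(BJ)/def2-SVP in the gas phase that comes to 18.1 kcal/mol. Set against the geometry's own level, at B3LYP-D3(BJ)/def2-SVP, in electronic energy, the D3(BJ) dispersion term lowers the barrier, counted from the separated molecules, by 4.1 kcal/mol.

What do the two remaining levels make of the same saddle point and the same minima? For the next of them the calculation gives a barrier in electronic energy above the separated molecules at M06-2X/def2-TZVP//B3LYP-D3(BJ)/def2-SVP in the gas phase that comes to 22.0 kcal/mol. How does that stand against the starting value? By the calculation, in electronic energy in the gas phase, the change from B3LYP-D3(BJ)/def2-SVP to M06-2X/def2-TZVP//B3LYP-D3(BJ)/def2-SVP raises the barrier, counted from the separated molecules, by 8.1 kcal/mol.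

One level is still open. There the calculation gives a barrier in electronic energy above the separated molecules at ωB97M-V/def2-TZVP//B3LYP-D3(BJ)/def2-SVP in the gas phase that comes to 23.1 kcal/mol. As for its distance from the geometry's own level, in electronic energy in the gas phase, the change from B3LYP-D3(BJ)/def2-SVP to ωB97M-V/def2-TZVP//B3LYP-D3(BJ)/def2-SVP raises the barrier, counted from the separated molecules, by 9.2 kcal/mol.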